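Let us begin with what the forecaster could see: two structures, the bonds that change, the level and the medium. It could see no number from the calculation. We write the reaction on the board as `COc1cccc([C:9]2=[CH:6][C:2](=O)[C@H:8]2OC)c1>>COc1cccc(/[C:9]([CH:6]=[C:2]=O)=[CH:8]\OC)c1`.

The step drawn here, read from left to right, is an electrocyclic ring opening of a cyclobutenone to a vinylketene.

Let us read the left side slowly. The four-membered ring holds C2, C6, C9 and C8. C2 carries the carbonyl oxygen. C6 bears a hydrogen and is double-bonded to C9. C9 carries the aryl ring, which has a methoxy group of its own. C8 bears a hydrogen and the other methoxy group, and it closes the ring back to C2.

Now the right side. C2-C8 breaks, and the ring is gone. C2 stands in the middle of a ketene, with double bonds to oxygen and to C6. C2-C6 rises to a double bond, C6-C9 drops to a single bond, and C9-C8 rises to a double bond.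

The forecaster reasoned that the lone pair of the methoxy group on C8 would stabilize partial positive character developing at C8. The aryl group on C9 should extend conjugation and lend some further stabilization. Both effects should bring the barrier below that of the parent cyclobutenone. From there the forecaster inferred a value for the barrier. The forecaster pictured C2-C8 as clearly stretched at the transition state, and it guessed a definite length for that bond. The forecaster assumed that the step would run downhill. It also assumed that the transition state would keep much of its cyclic character. The forecaster concluded that the saddle point would come before the midpoint and would be early.

We turn to the calculation and take the shape of the path. The path has a single stage. The saddle point on it has a single imaginary frequency of 559i cm-1.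

Now the breaking bond. On the board we write a C2-C8 distance of 1.57 Å at the reactant end of the path, and next to it a C2-C8 distance of 2.09 Å at the transition state. The forecast of 2.10 Å for C2-C8 came out 0.01 Å too long, which counts as a hit.

We want to see how far each bond has travelled. By bond order is meant the Wiberg bond order in the IAO basis, by charge the IAO charge, at B3LYP-D3(BJ)/def2-SVP. The saddle point shows C2-C8 with a bond order of 0.41 at the transition state. Beside it stand C2-C6 with a bond order of 1.36, C9-C8 with a bond order of 1.26 and C6-C9 with a bond order of 1.33. C2-C8 stands at 57% of its change in bond order. Then the position of the saddle point on the path: the blind forecast that the transition state would be early does not hold: the transition state is central.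

That leaves the energies. Barriers are counted from the minimum at the reactant end of the path; unless something else is named they are given in free energy (harmonic, 1 M), in the gas phase, at ωB97M-V/def2-TZVP//B3LYP-D3(BJ)/def2-SVP. The step as a whole carries a reaction energy of -0.1 kcal/mol in free energy (harmonic, 1 M) between the minima at the two ends of the path at ωB97M-V/def2-TZVP//B3LYP-D3(BJ)/def2-SVP in the gas phase. For the climb to the saddle point the calculation gives a barrier in free energy (harmonic, 1 M) above the minimum at the reactant end of the path at ωB97M-V/def2-TZVP//B3LYP-D3(BJ)/def2-SVP in the gas phase that comes to 23.9 kcal/mol. The blind forecast of 27.0 kcal/mol for the barrier in free energy (harmonic, 1 M) above the minimum at the reactant end of the path at ωB97M-V/def2-TZVP//B3LYP-D3(BJ)/def2-SVP in the gas phase came out 3.1 kcal/mol too high.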